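How close can someone get to this step with nothing but the structures in front of them?

Let me start with what the forecaster could see, and what not. It had the structures, the list of bonds that change, the level of theory, the medium and the question; it had no number of the calculation at all. Here is the drawing as it had it: `C/[C:3]([C:4](=O)O)=[CH:5]/[O:2]O>>C[C:3]#[CH:5].O=[C:4](O)[O:2]O`. Read it slowly, atom by atom. In the reactant `C/[C:3](=[CH:5]/[O:2]O)[C:4](=O)O`, C3 carries a methyl group and the carboxyl carbon C4, while C5 carries the oxygen O2, and O2 carries a further oxygen with its hydrogen. C3 and C5 are joined by a double bond. On the right stand two molecules, `C#CC` and `O=C(O)OO`.

Now count what has to happen. C4-O2 forms. C4-C3 breaks, and C5-O2 breaks. The double bond drawn between C3 and C5 becomes the triple bond drawn in the alkyne. So one bond forms and two break, and the oxygen-oxygen bond stays as drawn on both sides.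

Next, follow the reasoning that the forecaster built on this. The forecaster reasoned that C4, C3, C5 and O2 would close into a cyclic transition state of four atoms, with all the changes running in one motion. It reasoned that such a reorganisation would be geometrically tight, because the orbitals would have to turn through a small ring while the chain straightened at C3 and C5. That tightness should push the barrier up. The forecaster argued that an electrophilic C4 and a nucleophilic O2 would give the forming bond some polar character, and that this should soften the penalty. The forecaster concluded that the barrier should be that of a concerted four-centre fragmentation with some polar assistance. At the transition state the forecaster expected C4-C3 to be stretched beyond a single bond and C4-O2 to be still long. It judged that the making and the breaking would have gone to a similar degree, so the structure should be central.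

Keep those expectations in mind, and let us turn to the calculation, beginning with the height of the climb. One convention comes first: barriers are counted from the minimum at the reactant end of the path; unless something else is named they are given in electronic energy, in the gas phase, at B3LYP-D3(BJ)/def2-SVP. A first figure from the calculation is a barrier in electronic energy above the minimum at the reactant end of the path at ωB97M-V/def2-TZVP//B3LYP-D3(BJ)/def2-SVP in the gas phase that comes to 83.5 kcal/mol. Beside it stands a barrier in electronic energy above the minimum at the reactant end of the path at M06-2X/def2-TZVP//B3LYP-D3(BJ)/def2-SVP in the gas phase that comes to 85.4 kcal/mol. The third figure is a barrier in electronic energy above the minimum at the reactant end of the path at B3LYP-D3(BJ)/def2-SVP in the gas phase that comes to 87.5 kcal/mol. The blind forecast of 42.0 kcal/mol for the barrier in electronic energy above the minimum at the reactant end of the path at B3LYP-D3(BJ)/def2-SVP in the gas phase lies 45.5 kcal/mol under the calculated value. The two ends of the path come with a 32.7 kcal/mol reaction energy in electronic energy between the minima at the two ends of the path at B3LYP-D3(BJ)/def2-SVP in the gas phase.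

Now the geometry, one bond at a time. Take the bond that holds the carboxyl carbon to C3: the optimised path has C4-C3 at 1.47 Å at the reactant end of the path and C4-C3 at 1.83 Å at the transition state. The forecast of 1.95 Å for C4-C3 is 0.12 Å longer than the calculated value and counts as a hit. Turn to the new bond, between C4 and O2, where the optimised structures have C4-O2 at 1.35 Å at the product end of the path and C4-O2 at 1.53 Å at the transition state. On that distance, the forecast of 1.85 Å for C4-O2 is 0.32 Å longer than the calculated value. The remaining bond that breaks comes in as C5-O2 at 1.33 Å at the reactant end of the path and C5-O2 at 2.03 Å at the transition state.

Lengths are one measure; now ask how far each bond has travelled. For that question, the charges are IAO charges and the bond orders are of Wiberg's kind, in the IAO basis. The saddle point carries a bond order of 0.72 for C4-O2 at the transition state, a bond order of 0.48 for C4-C3 and a bond order of 0.28 for C5-O2. Beside these stands a bond order of 2.26 for C3-C5. Compare the two bonds that break: the bond order of C4-C3 at the transition state, 0.48, is larger than that of C5-O2, 0.28. Put as progress along the path, C4-O2 stands at 69% of its change in bond order at the transition state. In the same terms, C4-C3 stands at 55% of its change in bond order, and C5-O2 stands at 76% of its change in bond order. Of the two bonds that break, at the transition state, C4-C3 is less advanced than C5-O2. On average the three forming and breaking bonds stand at 67% of their change in bond order at the transition state. As for the look of the saddle point, the blind forecast that the transition state would be central does not hold: this is a late transition state.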